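Where, at the transition state of this step, does the carboxylic acid proton stand: on its oxygen, on the imine nitrogen, or between the two? The reaction as drawn is `c1c(F)ccc(c1)/[N:6]=[CH:10]/c1ccc(Oc2c3ccccc3sc2)cc1.[C@@H]1([N:4](CCC1)[C:7]1CCCC[CH:1]=1)[C:11](=O)[OH:2]>>c1cc2c(csc2cc1)Oc1ccc([C@H:10]([NH:6]c2ccc(cc2)F)[C@H:1]2CCCC/[C:7]2=[N+:4]2\CCC[C@H]2[C:11]([O-:2])=O)cc1`. The change drawn is an addition of a proline enamine to an imine.

In the substrate, N6 carries a phenyl ring with fluorine at its para position, and C10 carries one hydrogen and an aryl ring whose para position holds an ether oxygen. In the enamine, N4 belongs to the five-membered proline ring and is bonded to C7, and C7 is double-bonded to C1, a carbon of the six-membered ring that bears one hydrogen. The acid group, with C11, O2 and H2, sits on the ring carbon next to N4. Two bonds form, C10-C1 and N6-H2, and one breaks, H2-O2. The drawn product has a positive formal charge on N4 and a negative one on O2. C7-C1 drops to a single bond, N4-C7 rises to a double bond, and N6-C10 drops to a single bond. Each of the two imine atoms gains a partner from the enamine, one a carbon and the other a proton. How long are the three reacting bonds at the saddle point, and how much bond does each carry there?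

The acid group shows H2-O2 at 0.99 Å at the path's start. The saddle point shows lengths of 2.29 Å for C10-C1 and 1.04 Å for N6-H2 and 1.68 Å for H2-O2 at the transition state. On the other side, the calculation places N6-H2 at 1.02 Å in the path's last minimum and C10-C1 at 1.58 Å at the product end.

Lengths are one measure of these bonds, and there is a second. Here, GFN2-xTB yielded the bond orders, of Wiberg's kind. The three bonds drawn as changing have C10-C1 with a bond order of 0.29 in the transition state, N6-H2 with a bond order of 0.81 and H2-O2 with a bond order of 0.08. What of the bonds around them? The enamine part has C7-C1 with a bond order of 1.40 and N4-C7 with a bond order of 1.35. The imine and the acid group have N6-C10 with a bond order of 1.38 and O2-C11 with a bond order of 1.43.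

How high is the barrier, and what energy separates the two sides? OrbMol v2 (a neural network potential) gave both geometries and energies. From here on, gas-phase free energy (1 atm, 298 K, low modes after Grimme) is meant, counted from the complex of both partners, save where noted. For this step the computation returns a 17.7 kcal/mol barrier. The step comes with a reaction energy of 2.2 kcal/mol, from start to end of the path. The barrier belongs to one starting conformer. The potential was trained to match ωB97M-V in def2-TZVPD. A correction fitted to DFT on similar steps lowered the energy of the saddle point by three tenths of a kcal/mol.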